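In `[N-:2]=[N+:5]=[O:3].C[C:8]#[C:7]Cc1ccccc1>>C[c:8]1[o:3][n:5][n:2][c:7]1Cc1ccccc1`, the two reacting carbons of the alkyne are C8, which bears a methyl group, and C7, which bears a benzyl group, a methylene carbon joined to a phenyl ring. As drawn, from left to right, this step is a 1,3-dipolar cycloaddition of nitrous oxide to an alkyne. Nitrous oxide is drawn as an open chain of three atoms joined by two double bonds: N2 at one end carries the formal negative charge, N5 in the middle carries the formal positive charge, and O3 at the other end carries no formal charge. Two bonds form, O3-C8 and N2-C7. At the saddle point the reacting atoms form a ring of five atoms. The C8-C7 triple bond of the alkyne becomes a ring bond, and O3-N5 and N5-N2, double bonds in the drawing of nitrous oxide, become ring bonds as well. The product has a new ring of one oxygen, two nitrogens and two carbons, with the methyl group on the carbon bound to oxygen and the benzyl group on the carbon bound to nitrogen. Both barriers count from the separated molecules, at B3LYP-D3(BJ)/def2-SVP in the gas phase, with geometries and harmonic frequencies of that level; in this class two molecules meet at the saddle point. To the electronic barrier is added the change in zero-point energy, the energy that a molecule's vibrations keep even at absolute zero. A correction of +0.7 kcal/mol leads from this step's barrier of 23.0 kcal/mol in electronic energy to 23.7 kcal/mol with zero-point energy. Four in five of 119 counted steps of the class show a correction from +0.5 kcal/mol to +0.7 kcal/mol, median +0.6 kcal/mol; this step's correction lies at the upper end of that range. The class's lesson for a further step: electronic barrier plus 0.6 kcal/mol for the barrier with zero-point energy; a margin of 0.1 kcal/mol covered at least four in five counted steps. 23.0 kcal/mol plus 0.6 kcal/mol makes 23.6 kcal/mol; computed: 23.7 kcal/mol; the gap, 0.1 kcal/mol, lies inside the margin.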